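`[F:3][C:4][F:5].CC(C)(c1ccc(F)cc1)[C:7]#[CH:2]`

Note to self, reading this one off the drawings. C4 in `[F:3][C:4][F:5]` carries two fluorines, F3 and F5, and nothing else: two bonds, no hydrogen, no carbon neighbour. The partner is the terminal alkyne `CC(C)(c1ccc(F)cc1)[C:7]#[CH:2]`. The two alkyne carbons are unlike as drawn. C2 bears one hydrogen. C7 bears a quaternary carbon, which holds two methyl groups and a para-fluorophenyl ring and has no hydrogen of its own. The aryl ring is thus one carbon away from C7, and the fluorine on that ring stands at the far end of the molecule from the triple bond. Neither molecule carries a formal charge as drawn. The whole step on one line: `[F:3][C:4][F:5].CC(C)(c1ccc(F)cc1)[C:7]#[CH:2]>>CC(C)(c1ccc(F)cc1)[C:7]1=[CH:2][C@:4]1([F:3])[F:5]`. The step drawn here, read from left to right, is an addition of a singlet carbene to an alkyne (a cyclopropene forms).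

Two bonds form, both at C4: C4-C2 forms and C4-C7 forms. C2-C7 is a triple bond in the alkyne and a double bond in the product. F3-C4 and C4-F5 are drawn as single bonds on both sides of the arrow. The methyl groups, the aryl ring and its fluorine carry no labels and are drawn the same on both sides. No atom leaves: two molecules go in and one comes out. What is new in the product is a ring of three carbons, C2, C4 and C7, in which C4 bears both fluorines, C2 keeps its hydrogen and C7 keeps the quaternary carbon.

Both barriers are electronic energies in the gas phase, counted from the separated molecules, on geometries from B3LYP-D3(BJ)/def2-SVP. At B3LYP/def2-SVP this step's barrier is 10.1 kcal/mol, at B3LYP-D3(BJ)/def2-SVP 5.7 kcal/mol: a move by -4.4 kcal/mol. Among the 35 steps of its class computed alike the median move is -4.8 kcal/mol; between -5.2 kcal/mol and -4.3 kcal/mol lie eight of ten: this step lies inside that span. What to allow for on a next step of this class computed alike: 0.5 kcal/mol around the barrier at B3LYP/def2-SVP with the class's median added, as in eight of ten or more of these steps. This step's own sum, 5.3 kcal/mol, misses its barrier at B3LYP-D3(BJ)/def2-SVP by 0.4 kcal/mol: within the allowance; with nothing added the two barriers lie 4.4 kcal/mol apart; this step is itself among the 35 steps counted.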